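Start with me at the reactant end of the path, before any bond has started to change. The step as drawn is `CC(C)[C:2](/[CH:9]=[CH:3]\[CH:4]=[CH:5]\C)=[C:6]=O>>CC(C)[C:2]1=[CH:9][CH:3]=[CH:4][C@@H:5](C)[C:6]1=O`. The step drawn here, read from left to right, is a six-electron ring closure of a dienylketene to a cyclohexa-2,4-dienone.

What are you looking at on the left? It is an open chain, and six of its carbons take part: C6, C2, C9, C3, C4 and C5. C6 is the carbon of the ketene unit that bears the oxygen, with one double bond to that oxygen and another to C2. C6 carries no other group. C2 is the second ketene carbon, and it bears an isopropyl group as well as the chain through C9. That chain runs on through C3 and C4 to C5, with double bonds between C9 and C3 and between C4 and C5, and a single bond between C3 and C4. C9, C3 and C4 each carry one hydrogen. C5, at the end of the chain, carries one hydrogen and a methyl group.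

Which atoms have to meet? Look at the two ends of the chain, C6 and C5. C6-C5 forms, and it is the one new bond of the step. No bond breaks as drawn; the others change their order along the chain. C6-C2 drops to a single bond. C2-C9 rises to a double bond. C9-C3 drops to a single bond. C3-C4 rises to a double bond. C4-C5 drops to a single bond.

And what do you find on the right? The product is a six-membered ring. Walk round it and you meet C2, C9, C3, C4, C5 and C6, and then C2 again. C6 is now a ring carbonyl carbon, and its double bond to oxygen remains. C2 keeps its isopropyl group, right next to C6, and its double bond now goes to C9. C5 keeps its hydrogen and its methyl group, and it is now a saturated ring carbon, a stereocentre drawn with one configuration. So the reacting carbon C5 bears the methyl group, and the isopropyl group sits on C2, the neighbour of the reacting carbon C6.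

Counted from the minimum at the reactant end of the path, the energies are electronic, at B3LYP-D3(BJ)/def2-SVP in the gas phase; how far a bond has come is measured by the share made of its change in Wiberg bond order from end to end of the path. The barrier comes to 5.5 kcal/mol, the reaction energy to -30.7 kcal/mol. The saddle point has C6-C5 at 2.22 Å (bond order 0.27). The forming bond has come 26% of its way at the saddle point; the 138 steps of its class computed alike show a median of 27%, eight of ten between 25% and 29%: this step lies at the lower edge of that span, within a point of its end. Halved at the median of their reaction energies, -29.2 kcal/mol, these steps show a median of 25% at the saddle points of the more downhill half and of 28% in the other half: in this class the bonds have come less far at the saddle points of the more downhill steps; this step is of the more downhill half. Beside two other classes computed alike, from the most downhill on, each with its median reaction energy and the median of how far the bonds have come at its saddle points: 66 steps of the kind a 1,3-dipolar cycloaddition of a nitrile oxide to a nitrile: -52.6 kcal/mol, 21%; this step's own class, 138 steps: -29.2 kcal/mol, 27%; 163 steps of the kind a loss of dihydrogen from a five-membered ring (a 1,4-elimination across the ring): +9.1 kcal/mol, 47%. In this step's class the bonds have come within 2 points of the class's median in eight of ten or more of the steps: so much to allow for on a next step of the class; less far the more downhill that next step is.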